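Take a look at the step on the board: `N#C[CH2:5][B:1]1OCCO1.Clc1ccc([C:6](=[O:2])[OH:7])cc1>>N#C[CH3:5].Clc1ccc([C:6]([O:2][B:1]2OCCO2)=[O:7])cc1`. What strikes you at the very start? The forecaster pictured one motion that hands H7 to C5 and brings O2 onto B1.

The step drawn here, read from left to right, is a protonolysis of a carbon-boron bond by a carboxylic acid through a six-membered ring. Partner A is `N#C[CH2:5][B:1]1OCCO1`, which bears B1 and C5, and partner B is `[O:2]=[C:6]([OH:7])c1ccc(Cl)cc1`, which bears O2, C6, O7 and H7.

Now read the drawing with me. B1 stands in a five-membered ring with two oxygens, and C5 carries the cyano group. The acid carries a chlorine para to C6. Which bonds must change? B1-O2 forms and C5-H7 forms, while B1-C5 breaks and H7-O7 breaks. C6-O2 drops to a single bond and O7-C6 rises to a double bond.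

What could a forecaster make of this drawing alone? The forecaster reasoned that the cyano group would polarise the carbon-boron bond toward carbon and let C5 accept the proton. The chlorine should make the acid a little stronger and help the proton transfer. The two ring oxygens on boron should donate into its empty orbital and make B1 a weaker Lewis acid. That should raise the price of coordinating O2 and keep B1-O2 long at the saddle point. The hydrogen in flight between C5 and O7 should sit roughly midway. The forecaster weighed these effects and settled on one figure for the barrier and one for each of the two forming bonds. The forecaster concluded that the transition state would be central with the proton in mid-transfer and B1 still short of full contact with O2.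

Now we leave the drawing for the calculation. Unless something else is named, an energy here is an electronic energy at ωB97X-D/def2-TZVP on geometries from B3LYP-D3(BJ)/def2-SVP in the gas phase and a barrier is counted from the separated molecules. Where does the path end? It ends with a reaction energy that comes to -17.8 kcal/mol in electronic energy between the separate, relaxed molecules of the two sides at ωB97X-D/def2-TZVP//B3LYP-D3(BJ)/def2-SVP in the gas phase.

What does it cost to bend the two molecules into their saddle-point shapes, and what comes back once they touch? The 72.1 kcal/mol of electronic energy to distort partner A, the 23.2 kcal/mol of electronic energy to distort partner B and the electronic interaction energy of -76.6 kcal/mol between them add up to the barrier of 18.7 kcal/mol in electronic energy above the separated molecules at B3LYP-D3(BJ)/def2-SVP in the gas phase.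

So how high is the climb? The calculation arrives at a 26.6 kcal/mol barrier in electronic energy above the separated molecules at ωB97X-D/def2-TZVP//B3LYP-D3(BJ)/def2-SVP in the gas phase. The blind forecast of 25.0 kcal/mol for the barrier in electronic energy above the separated molecules at ωB97X-D/def2-TZVP//B3LYP-D3(BJ)/def2-SVP in the gas phase came out 1.6 kcal/mol too low, which counts as a hit.

Turn now to the saddle point itself, and begin at boron. The optimised structure has B1-O2 measuring 1.48 Å at the transition state. The forecast of 1.65 Å for B1-O2 came out 0.17 Å too long.

Next, look at the carbon that receives the hydrogen. There you find C5-H7 measuring 1.47 Å. The forecast of 1.45 Å for C5-H7 came out 0.02 Å too short, which counts as a hit.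

What about the two bonds that break? You start from B1-C5 measuring 1.58 Å at the reactant end of the path and arrive at B1-C5 measuring 2.07 Å at the transition state. The other one runs from H7-O7 measuring 0.99 Å at the reactant end of the path to H7-O7 measuring 1.16 Å at the transition state.

Which way has charge moved between the two molecules, and how far has each bond come? The charges are IAO charges and the bond orders are of Wiberg's kind, in the IAO basis, at B3LYP-D3(BJ)/def2-SVP. In the calculation, partner A has taken up 0.29 e of charge at the transition state. The frontier orbitals stand beside that figure: the gap from the HOMO of partner A to the LUMO of partner B at B3LYP-D3(BJ)/def2-SVP, 6.4 eV, is smaller than the gap from the HOMO of partner B to the LUMO of partner A at B3LYP-D3(BJ)/def2-SVP, 7.7 eV.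

Bond by bond, then, for the two bonds at boron: B1-O2 has made 78% of its change in bond order at the transition state, and B1-C5 has made 57% of its change in bond order. For the two bonds at the travelling hydrogen, C5-H7 has made 34% of its change in bond order, and H7-O7 has made 36% of its change in bond order. The forecaster put the hydrogen roughly midway, but by both length and bond order it is still nearer to O7. On average the four forming and breaking bonds stand at 51% of their change in bond order. Beside that figure you can set a synchronicity of 0.79 at the transition state. The blind forecast that the transition state would be central holds: this is a central transition state.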